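`N[C:2](N)=[N:6][N+:9]#[C:3][O-]`

One bond has to be made in this case, C2-C3, and nothing drawn as a bond has to be broken. The reactant `N[C:2](N)=[N:6][N+:9]#[C:3][O-]` is an open chain. C2 carries two amino groups and is doubly bonded to N6. N6 is singly bonded to N9, which bears the formal positive charge and is triply bonded to C3, and C3 carries the oxygen with the formal negative charge. In the product `N[C:2]1(N)[C:3](=O)[N:9]=[N:6]1` the chain ends C2 and C3 are joined, so a ring of four atoms results, made up of C2, C3, N9 and N6. The remaining changes can be read from the two drawings. C2-N6 drops to a single bond. N6-N9 rises to a double bond. The link N9-C3, drawn triple in the chain, is drawn single in the ring, and the oxygen on C3 becomes a carbonyl oxygen. At the saddle point the reacting atoms form a ring of four atoms.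

Several matters are left open by the drawings. How long is C2-C3 at the start of the stretch in which the bonds change, and where does the energy stand there? Where on that stretch does the transition state lie? Do the four bond changes in the ring run in one stage or in several? How high is the barrier, and what remains of it at the product end?

Two conventions are needed for what comes next. On the energies, what follows is electronic energy at B3LYP-D3(BJ)/def2-SVP in the gas phase wherever nothing else is named, with each barrier counted from the minimum at the reactant end of the path. On the electronic descriptors, the charges are IAO charges and the bond orders are of Wiberg's kind, in the IAO basis.

The place to begin is the gap between the two carbon atoms at the reactant end of the stretch: 3% into the stretch of the path in which the bonds change, the electronic energy at B3LYP-D3(BJ)/def2-SVP in the gas phase stands at 51.3 kcal/mol above the minimum at the reactant end of the path; C2-C3 is 2.25 Å long (bond order 0.09).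

The next thing to look at is the top of the profile and its position. In the calculation, the transition state comes at 33% of the stretch of the path in which the bonds change, and judged by how far the bond changes have come, the transition state is central. As a marker of the new bond itself, C2-C3 is half changed at 37% of the stretch of the path in which the bonds change. On the question of sequence, along the path the bonds change in one stage.

The height of the saddle point is then the matter at hand. The path's own profile has a barrier in electronic energy above the minimum at the reactant end of the path at B3LYP-D3(BJ)/def2-SVP in the gas phase that comes to 68.8 kcal/mol. A single-point evaluation on the same geometries returns a barrier in electronic energy above the minimum at the reactant end of the path at ωB97M-V/def2-TZVP//B3LYP-D3(BJ)/def2-SVP in the gas phase that comes to 65.7 kcal/mol.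

What is left to inspect is the closed ring at the product end of the stretch, again through the carbon-carbon contact and the energy that goes with it: 99% into the stretch of the path in which the bonds change, the electronic energy at B3LYP-D3(BJ)/def2-SVP in the gas phase stands at 47.8 kcal/mol above the minimum at the reactant end of the path; C2-C3 is 1.66 Å long (bond order 0.80).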